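Notes to self on the step `Fc1ccc([C:3]#[N+:4][O-:5])cc1.CC/[CH:9]=[CH:8]/C=O>>CC[C@@H:9]1[O:5][N:4]=[C:3](c2ccc(F)cc2)[C@H:8]1C=O`. Start with what is drawn. In `Fc1ccc([C:3]#[N+:4][O-:5])cc1` the carbon C3 carries the fluorophenyl ring and is triply bonded to N4, which bears the formal positive charge; O5 sits at the end with the formal negative charge. In `CC/[CH:9]=[CH:8]/C=O` the double bond C8-C9 has the aldehyde group on C8 and an ethyl group on C9.

The product `CC[C@@H:9]1[O:5][N:4]=[C:3](c2ccc(F)cc2)[C@H:8]1C=O` tells which bonds are needed. C3-C8 forms and O5-C9 forms, two new bonds, so a ring closes. C3-N4 drops to a double bond and C8-C9 drops to a single bond. In the product the aldehyde carbon hangs on the ring carbon next to C3, and the ethyl group on the carbon next to oxygen. At the saddle point the reacting atoms form a ring of five atoms, and the aldehyde carbonyl group is s-trans to the reacting double bond C8-C9.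

The saddle point and the minima on both sides were optimised at B3LYP-D3(BJ)/def2-SVP; every other level here is a single point on those geometries. Convention for what comes next: energies are given in electronic energy at B3LYP-D3(BJ)/def2-SVP in the gas phase, unless something else is named, and a barrier is counted from the separated molecules.

How high is the barrier at the geometry's own level, and what does each other level give for the same saddle point? Going through the levels by name, on the geometries optimised at B3LYP-D3(BJ)/def2-SVP, the saddle point's and those of the minima on both sides, the barrier in electronic energy above the separated molecules in the gas phase comes to 5.5 kcal/mol at B3LYP-D3(BJ)/def2-SVP, 3.7 kcal/mol at B3LYP-D3(BJ)/6-31G(d), 11.4 kcal/mol at M06-2X/6-311+G(d,p), 5.9 kcal/mol at PBE0-D3(BJ)/def2-SVP, 10.3 kcal/mol at ωB97M-V/def2-TZVP and 11.3 kcal/mol at ωB97X-D/6-311+G(d,p).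

What about the energy of the whole step? The geometry's own level returns a reaction energy in electronic energy between the separate, relaxed molecules of the two sides at B3LYP-D3(BJ)/def2-SVP in the gas phase that comes to -40.0 kcal/mol. With the other basis set I get a reaction energy in electronic energy between the separate, relaxed molecules of the two sides at B3LYP-D3(BJ)/6-31G(d)//B3LYP-D3(BJ)/def2-SVP in the gas phase that comes to -43.3 kcal/mol. Next in the row stands a reaction energy in electronic energy between the separate, relaxed molecules of the two sides at M06-2X/6-311+G(d,p)//B3LYP-D3(BJ)/def2-SVP in the gas phase that comes to -45.4 kcal/mol. Then comes a reaction energy in electronic energy between the separate, relaxed molecules of the two sides at PBE0-D3(BJ)/def2-SVP//B3LYP-D3(BJ)/def2-SVP in the gas phase that comes to -46.4 kcal/mol. The calculation also has a reaction energy in electronic energy between the separate, relaxed molecules of the two sides at ωB97M-V/def2-TZVP//B3LYP-D3(BJ)/def2-SVP in the gas phase that comes to -46.8 kcal/mol. The remaining entry is a reaction energy in electronic energy between the separate, relaxed molecules of the two sides at ωB97X-D/6-311+G(d,p)//B3LYP-D3(BJ)/def2-SVP in the gas phase that comes to -43.4 kcal/mol.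

Now the shifts of the barrier against the geometry's own level, same order of names. In electronic energy in the gas phase, the change from B3LYP-D3(BJ)/def2-SVP to B3LYP-D3(BJ)/6-31G(d)//B3LYP-D3(BJ)/def2-SVP lowers the barrier, counted from the separated molecules, by 1.9 kcal/mol. In electronic energy in the gas phase, the change from B3LYP-D3(BJ)/def2-SVP to M06-2X/6-311+G(d,p)//B3LYP-D3(BJ)/def2-SVP raises the barrier, counted from the separated molecules, by 5.9 kcal/mol. In electronic energy in the gas phase, the change from B3LYP-D3(BJ)/def2-SVP to PBE0-D3(BJ)/def2-SVP//B3LYP-D3(BJ)/def2-SVP moves the barrier, counted from the separated molecules, by 0.4 kcal/mol, which counts as about the same. In electronic energy in the gas phase, the change from B3LYP-D3(BJ)/def2-SVP to ωB97M-V/def2-TZVP//B3LYP-D3(BJ)/def2-SVP raises the barrier, counted from the separated molecules, by 4.8 kcal/mol. In electronic energy in the gas phase, the change from B3LYP-D3(BJ)/def2-SVP to ωB97X-D/6-311+G(d,p)//B3LYP-D3(BJ)/def2-SVP raises the barrier, counted from the separated molecules, by 5.8 kcal/mol.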